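A methyl group and a hydroxymethyl group sit on the two ends of the diene, and a cyano group sits on one carbon of the alkyne: `C/[CH:5]=[CH:7]/[CH:8]=[CH:1]/CO.N#C[C:6]#[CH:4]>>C[C@@H:5]1[CH:7]=[CH:8][C@H:1](CO)[C:6](C#N)=[CH:4]1`. The step drawn here, read from left to right, is a Diels-Alder reaction with an alkyne as the dienophile.

The diene, `C/[CH:5]=[CH:7]/[CH:8]=[CH:1]/CO`, is an open chain of six carbons with a primary alcohol at one terminus, and its two double bonds, C5-C7 and C8-C1, are drawn trans. C5 bears the methyl group and one hydrogen. C1 bears the hydroxymethyl group and one hydrogen, and the oxygen of that group stands one carbon away from C1. The inner carbons C7 and C8 bear one hydrogen each. The alkyne, `N#C[C:6]#[CH:4]`, has a terminal carbon, C4, with one hydrogen on it, and C6 carries the cyano group directly.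

Two bonds form. C5-C4 joins the methyl-bearing end of the diene to the hydrogen-bearing carbon of the alkyne, and C1-C6 joins the hydroxymethyl-bearing end to the cyano-bearing carbon. C5-C7 drops to a single bond, and so does C8-C1, while C7-C8 rises to a double bond. C4-C6, drawn as a triple bond in the alkyne, is a double bond in the product. The methyl, hydroxymethyl and cyano groups take part in none of these changes.

The product, `C[C@@H:5]1[CH:7]=[CH:8][C@H:1](CO)[C:6](C#N)=[CH:4]1`, is new in its six-membered carbocycle, which holds two double bonds. C5 and C1 are now stereocentres, each with its original group and one hydrogen. C6 keeps the cyano group on the ring double bond, next to the hydroxymethyl-bearing C1, and C4 keeps its hydrogen.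

On geometries from B3LYP-D3(BJ)/def2-SVP throughout: electronic energies in the gas phase, with barriers from the separated molecules. -9.3 kcal/mol: by so much this step's barrier moves from B3LYP/def2-SVP, 19.1 kcal/mol, to B3LYP-D3(BJ)/def2-SVP, 9.8 kcal/mol. The class's own record, 78 steps computed alike: a median move of -8.5 kcal/mol, eight of ten from -9.8 kcal/mol to -7.3 kcal/mol: this step lies inside that span. Add the class's median to a barrier at B3LYP/def2-SVP: in eight of ten or more of these steps the sum lay within 1.3 kcal/mol of the barrier at B3LYP-D3(BJ)/def2-SVP; on a next step of the class allow for as much. On this step itself 19.1 kcal/mol with the median added gives 10.6 kcal/mol, 0.8 kcal/mol from the 9.8 kcal/mol at B3LYP-D3(BJ)/def2-SVP: within that allowance. This step's barrier is better taken from ωB97M-V/def2-TZVP, which on the same geometries gives 17.0 kcal/mol.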